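What the forecaster could see was the pair of drawn structures, the list of bonds that change, and the method and medium of the calculation; what it could not see was any energy, any distance or any bond order. The starting materials are `C[Si](C)(C)[N:2]=[N+:7]=[N-:3]` and `Cl[C:6]#[CH:5]`, and the product is `C[Si](C)(C)[n:2]1[n:7][n:3][c:6](Cl)[cH:5]1`. In the naming used below, partner A is `C[Si](C)(C)[N:2]=[N+:7]=[N-:3]`, which bears N2, N3 and N7, and partner B is `[CH:5]#[C:6]Cl`, which bears C5 and C6. N2 carries the trimethylsilyl group, N7 is the middle nitrogen and N3 is the free end of the azide. C6 carries chlorine and C5 carries hydrogen. As drawn, N2-C5 forms and N3-C6 forms, and the product contains a ring of five atoms.

The forecaster reasoned that the step is a cycloaddition in which no bond is cut outright. It reasoned that the cost should therefore lie in bending both molecules toward the ring and in the freedom lost when two molecules become one. For the geometry, the forecaster argued from the substituents. The silyl group was mistakenly thought to make N2 the poorer nucleophile of the two azide ends (an azide's substituted nitrogen is in fact the better one), so the forecaster expected the bond from N2 to be the longer one at the saddle point. The forecaster mistook N3 for the nucleophilic end, which is really N2, and it thought that chlorine would draw electron density from C6 and make that carbon the readier acceptor. The bond from N3 should on this reasoning be the shorter of the pair. For the energy, the forecaster assumed that an azide and an alkyne of this kind would carry a marked electronic barrier. It expected the passage to free energy from separated molecules to add a further penalty, and it thought that chlorine would help only slightly. On the place of the saddle point, the forecaster reasoned that long forming bonds together with strongly bent reactants should put the transition state in the middle of the path.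

The optimised saddle point has the reacting atoms in a ring of five atoms and shows a single imaginary frequency of 475i cm-1. At the silylated end of the azide, the structure has an N2-C5 distance of 2.15 Å at the transition state. The forecast of 2.30 Å for N2-C5 is 0.15 Å longer than the calculated value and counts as a hit. At the free end of the azide, the same structure has an N3-C6 distance of 2.21 Å. For this second contact, the forecast of 2.15 Å for N3-C6 is 0.06 Å shorter than the calculated value and counts as a hit. Set side by side, N3-C6 at the transition state, 2.21 Å, is longer than N2-C5, 2.15 Å. The forecast that the bond from N3 would be the shorter of the pair does not hold. At the end of the path the ring shows an N2-C5 distance of 1.36 Å at the product end of the path and an N3-C6 distance of 1.36 Å.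

The energies need a convention: unless something else is named, an energy here is a free energy (low modes after Grimme, 1 atm) at ωB97X-D/def2-TZVP on geometries from B3LYP-D3(BJ)/def2-SVP in the gas phase, and a barrier is counted from the separated molecules. An analysis of the electronic barrier by fragments is available, and in it the 18.8 kcal/mol of electronic energy to distort partner A, the 10.9 kcal/mol of electronic energy to distort partner B and the electronic interaction energy of -11.6 kcal/mol between them add up to the barrier of 18.1 kcal/mol in electronic energy above the separated molecules at B3LYP-D3(BJ)/def2-SVP in the gas phase. Between the two fragments, the electronic distortion energy of partner B at B3LYP-D3(BJ)/def2-SVP in the gas phase, 10.9 kcal/mol, is smaller than that of partner A, 18.8 kcal/mol. The product side of the step is given by a -53.9 kcal/mol reaction energy in free energy (low modes after Grimme, 1 atm) between the separate, relaxed molecules of the two sides at ωB97X-D/def2-TZVP//B3LYP-D3(BJ)/def2-SVP in the gas phase. The climb to the saddle point is a barrier in free energy (low modes after Grimme, 1 atm) above the separated molecules at ωB97X-D/def2-TZVP//B3LYP-D3(BJ)/def2-SVP in the gas phase that comes to 37.2 kcal/mol. On this quantity, the blind forecast of 29.0 kcal/mol for the barrier in free energy (low modes after Grimme, 1 atm) above the separated molecules at ωB97X-D/def2-TZVP//B3LYP-D3(BJ)/def2-SVP in the gas phase lies 8.2 kcal/mol under the calculated value.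

There remains the question of how far the electronic reorganisation has come at the saddle point. A word on definitions belongs here: the bond orders are of Wiberg's kind, in the IAO basis and the charges are IAO charges, at B3LYP-D3(BJ)/def2-SVP. The two new contacts appear as N2-C5 with a bond order of 0.31 at the transition state and N3-C6 with a bond order of 0.28. Within the azide the analysis has N2-N7 with a bond order of 1.50 and N7-N3 with a bond order of 2.12, and the alkyne has C5-C6 with a bond order of 2.49. Expressed as progress, N2-C5 stands at 24% of its change in bond order, and N3-C6 stands at 21% of its change in bond order. On average the two forming bonds stand at 23% of their change in bond order. Charge flow between the fragments is also quantified: partner A has given up 0.05 e of charge at the transition state. Regarding the location of the saddle point along the path, the blind forecast that the transition state would be central does not hold: the saddle point is early.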